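Which groups sit on the reacting atoms? Here is the step as drawn: `N#C/[CH:8]=[CH:5]/[CH:1]=[CH2:7].C1CC[C:9](=[S:6])CC1>>N#C[C@H:8]1[CH:5]=[CH:1][CH2:7][S:6][C:9]12CCCCC2`. As drawn, from left to right, this step is a hetero-Diels-Alder reaction of a diene with a thiocarbonyl compound. You have two molecules. One is a chain of four carbons, C8, C5, C1 and C7, with the double bonds C8-C5 and C1-C7 joined by the single bond C5-C1. What does each end carry? C8 bears a cyano group and one hydrogen, while C7 is a methylene end with two hydrogens. The other molecule is a six-membered carbocycle, and its ring carbon C9 carries a double bond to the sulfur atom S6. C9 has two ring methylene groups as neighbours, and S6 is bonded to C9 alone. Which bonds change? C8-C9 forms, and C7-S6 forms. C8-C5 drops to a single bond, C1-C7 drops to a single bond, C9-S6 drops to a single bond, and C5-C1 rises to a double bond. What is new in the product? A six-membered ring holding one sulfur atom, with C9 now a spiro centre shared with the carbocycle and C8 a stereocentre bearing the cyano group and one hydrogen. Electronic energies in the gas phase, barriers from the separated molecules; both levels on geometries from B3LYP-D3(BJ)/def2-SVP. From B3LYP-D3(BJ)/def2-SVP to B3LYP-D3(BJ)/def2-TZVP this step's barrier goes from 5.4 kcal/mol to 8.4 kcal/mol: by +3.0 kcal/mol. The moves of 148 steps computed alike in its class have the median +3.6 kcal/mol; eight of ten moves range from +2.6 kcal/mol to +4.5 kcal/mol: this step lies inside that span. The barrier at B3LYP-D3(BJ)/def2-TZVP of a next step computed alike is estimated by its barrier at B3LYP-D3(BJ)/def2-SVP with the class's median added, give or take 1.0 kcal/mol: in the class itself that held for eight of ten or more of the steps. Left as it stands, this step's 5.4 kcal/mol at B3LYP-D3(BJ)/def2-SVP lies 3.0 kcal/mol from its barrier at B3LYP-D3(BJ)/def2-TZVP; the sum with the median, 9.0 kcal/mol, is 0.6 kcal/mol off, within the allowance. This step belongs to the 148 steps counted.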